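Student: How do I judge, from the drawing alone, how high the barrier of this fragmentation is and where its transition state lies?

Here is the problem as set. Take the step `[H]\N=[C:7](C)/[C:4](N)=[N:8]\[N:1]=N\[H]>>[H]/N=[C:7](C)\[N:1]=N\[H].N[C:4]#[N:8]`. What is the barrier above the reactant, and what kind of transition state does the step have? The answer is wanted in the following convention. The RGD1 data set reports no path followed from this saddle point at a DFT level; it assigned the saddle point to this reaction with a trained classifier. The saddle point and the energies are the set's: electronic energies at B3LYP-D3/TZVP in the gas phase, each side as the set optimised it, each molecule on its own. Ours, at B3LYP-D3(BJ)/def2-SVP on the set's geometries, are the bond orders (Wiberg, IAO basis) and the IAO charges.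

Read the structures. In the reactant, C7 carries a methyl group and an imine nitrogen and is bonded to C4. C4 bears the amino group and is double-bonded to N8, and N8 is bonded to N1. In the products, C7 is bonded to N1, and C4 with N8 has become the nitrile of `[N:8]#[C:4]N`. So C7-N1 forms, while C4-C7 breaks and N8-N1 breaks. The reacting atoms C7, C4, N8 and N1 form a ring of four atoms at the saddle point.

The forecaster reasoned that a four-centre exchange is costly as a rule. It thought that the in-plane lone pair on N1 could reach C7 easily, and that the amino group would stabilise the emerging nitrile. It expected these features to soften the barrier. The forecaster pictured N8-N1 as considerably stretched, and it expected C7-N1 to be only partly formed.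

How high is the climb? The computed saddle point stands for a barrier of 63.3 kcal/mol above the reactant. The blind forecast of 37.0 kcal/mol for the barrier lies 26.3 kcal/mol under the calculated value. For the two sides, the calculation finds a reaction energy that comes to 12.2 kcal/mol. The way back has a 51.1 kcal/mol reverse barrier above the separate products.

How far apart are the ring atoms? The optimised structure has 1.77 Å for C7-N1 and 1.75 Å for C4-C7 and 2.01 Å for N8-N1 at the transition state. On the new bond: the forecast of 1.92 Å for C7-N1 is 0.15 Å longer than the calculated value and counts as a hit. For the nitrogen-nitrogen distance, the forecast of 1.78 Å for N8-N1 is 0.23 Å shorter than the calculated value.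

What kind of transition state is it? In bond orders, the three forming and breaking bonds have made 49% of their change in bond order on average, and this is a central transition state.

Answer: a barrier of 63.3 kcal/mol above the reactant at B3LYP-D3/TZVP; a central transition state.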